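Notes on a four-membered sulfur ring. In `[CH:3]1=[CH:2][C@H:7](C2OCCO2)[S:1]1` the ring holds four atoms: S1, C7, C2 and C3. C7 is the saturated ring carbon. It is bonded to S1 and carries one hydrogen and a five-membered ring with two oxygens, attached through the carbon that sits between those oxygens. C2 and C3 share the ring's double bond, each with one hydrogen, and C3 is the other neighbour of S1. So the substituent stands directly on one of the two atoms of the bond that is going to matter.

The step as drawn: `C1COC([C@H:7]2[CH:2]=[CH:3][S:1]2)O1>>C1COC(/[CH:7]=[CH:2]/[CH:3]=[S:1])O1`. The step drawn here, read from left to right, is a four-electron ring opening of a 2H-thiete.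

Reading across the arrow, S1-C7 breaks and the four-membered ring is lost. C3-C2 drops to a single bond. S1-C3 rises to a double bond, and so does C2-C7. The product is an open chain with sulfur at one end and the five-membered ring, unchanged as drawn, at the other.

The saddle point and the minima on both sides were optimised at B3LYP-D3(BJ)/def2-SVP. Every other level here is a single point on those geometries. Open questions: how high is the barrier at the geometry's own level, what does each single point give for this saddle point, and how far does each value sit from the reference?

Unless something else is named, barriers are counted from the reactant at its lowest located minimum and given in electronic energy, in the gas phase, at B3LYP-D3(BJ)/def2-SVP. On that footing the ring opening faces a 22.8 kcal/mol barrier above the reactant at its lowest located minimum, in electronic energy at B3LYP-D3(BJ)/def2-SVP in the gas phase. The first single point yields a 22.8 kcal/mol barrier above the reactant at its lowest located minimum, in electronic energy at B3LYP/6-31G(d)//B3LYP-D3(BJ)/def2-SVP in the gas phase. The second brings a 22.5 kcal/mol barrier above the reactant at its lowest located minimum, in electronic energy at B3LYP-D3(BJ)/6-31G(d)//B3LYP-D3(BJ)/def2-SVP in the gas phase. The third returns a 22.8 kcal/mol barrier above the reactant at its lowest located minimum, in electronic energy at B3LYP-D3(BJ)/def2-TZVP//B3LYP-D3(BJ)/def2-SVP in the gas phase. With a new functional name in the level, the fourth single point yields a 28.2 kcal/mol barrier above the reactant at its lowest located minimum, in electronic energy at M06-2X/6-31G(d)//B3LYP-D3(BJ)/def2-SVP in the gas phase. The fifth brings a 27.5 kcal/mol barrier above the reactant at its lowest located minimum, in electronic energy at M06-2X/6-311+G(d,p)//B3LYP-D3(BJ)/def2-SVP in the gas phase.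

Now the far end of the path, the product set against the reactant, in the same sequence of levels. The reference geometry's level has a reaction energy of -8.1 kcal/mol between the reactant and the product, each at its lowest located minimum, in electronic energy at B3LYP-D3(BJ)/def2-SVP in the gas phase. The first single point yields a reaction energy of -11.1 kcal/mol between the reactant and the product, each at its lowest located minimum, in electronic energy at B3LYP/6-31G(d)//B3LYP-D3(BJ)/def2-SVP in the gas phase. The second brings a reaction energy of -9.4 kcal/mol between the reactant and the product, each at its lowest located minimum, in electronic energy at B3LYP-D3(BJ)/6-31G(d)//B3LYP-D3(BJ)/def2-SVP in the gas phase. The third returns a reaction energy of -8.4 kcal/mol between the reactant and the product, each at its lowest located minimum, in electronic energy at B3LYP-D3(BJ)/def2-TZVP//B3LYP-D3(BJ)/def2-SVP in the gas phase. The fourth yields a reaction energy of -4.9 kcal/mol between the reactant and the product, each at its lowest located minimum, in electronic energy at M06-2X/6-31G(d)//B3LYP-D3(BJ)/def2-SVP in the gas phase. The fifth brings a reaction energy of -4.6 kcal/mol between the reactant and the product, each at its lowest located minimum, in electronic energy at M06-2X/6-311+G(d,p)//B3LYP-D3(BJ)/def2-SVP in the gas phase.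

Back to the barriers, now each one set against the reference, in that same sequence. Taking the first single point, from B3LYP-D3(BJ)/def2-SVP to B3LYP/6-31G(d)//B3LYP-D3(BJ)/def2-SVP the barrier, counted from the reactant at its lowest located minimum, moves by 0.0 kcal/mol: the two values count as about the same; both barriers are in electronic energy in the gas phase. For the second, with B3LYP-D3(BJ)/def2-SVP as the reference, B3LYP-D3(BJ)/6-31G(d)//B3LYP-D3(BJ)/def2-SVP moves the barrier, counted from the reactant at its lowest located minimum, by no more than 0.3 kcal/mol, in electronic energy in the gas phase: the two values count as about the same. Then the third: from B3LYP-D3(BJ)/def2-SVP to B3LYP-D3(BJ)/def2-TZVP//B3LYP-D3(BJ)/def2-SVP the barrier, counted from the reactant at its lowest located minimum, moves by 0.0 kcal/mol: the two values count as about the same; both barriers are in electronic energy in the gas phase. Turning to the fourth, with B3LYP-D3(BJ)/def2-SVP as the reference, M06-2X/6-31G(d)//B3LYP-D3(BJ)/def2-SVP gives a barrier, counted from the reactant at its lowest located minimum, that is 5.4 kcal/mol higher, in electronic energy in the gas phase. And for the fifth, with B3LYP-D3(BJ)/def2-SVP as the reference, M06-2X/6-311+G(d,p)//B3LYP-D3(BJ)/def2-SVP gives a barrier, counted from the reactant at its lowest located minimum, that is 4.7 kcal/mol higher, in electronic energy in the gas phase.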